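What bonds change in the step `c1([C:9]#[CH:6])cccc(Nc2c3c(ncn2)ccc(c3)-c2cn(nc2)C)c1.C1CCCCC1[N:8]=[N+:1]=[N-:2]>>c1ccc(cc1-[c:9]1[n:8](C2CCCCC2)[n:1][n:2][cH:6]1)Nc1ncnc2c1cc(-c1cnn(c1)C)cc2`, and how high is its barrier?

In the substrate, C9 is the inner alkyne carbon and carries the aryl ring, while C6 is the terminal alkyne carbon and carries only hydrogen. In the cyclohexyl azide, N8 carries the cyclohexyl ring, N1 is the central nitrogen, and N2 is the terminal nitrogen. The drawing shows a cycloaddition of an azide to a terminal alkyne that gives the 1,5-triazole.

Two bonds form between the partners: C6-N2 joins the terminal alkyne carbon to the terminal azide nitrogen, and C9-N8 joins the aryl-bearing carbon to the cyclohexyl-bearing nitrogen. In the product C9, C6, N2, N1 and N8 make up the triazole ring, so the aryl-bearing carbon and the cyclohexyl-bearing nitrogen stand next to each other. The origin of both geometries and energies is OrbMol v2, which is a neural network potential. The potential approximates ωB97M-V/def2-TZVPD. A small network taught on like steps at the potential's target DFT level corrected geometries and energies alike.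

Which of the two forming bonds is the longer at the transition state? C9-N8 in the transition state, 2.15 Å, is longer than C6-N2, 2.11 Å. The triazole ring of the product shows C6-N2 at 1.35 Å at the product end of the path and a C9-N8 distance of 1.36 Å at the end of the path.

Here, Wiberg bond orders and charges are those of GFN2-xTB. How far have the bonds changed at the transition state? The new bonds show a C6-N2 bond order of 0.30 in the transition state and a C9-N8 bond order of 0.23. What remains of the multiple bonds of the partners? The alkyne carbons show a C6-C9 bond order of 2.54. The azide nitrogens show an N8-N1 bond order of 1.48 and an N1-N2 bond order of 2.06.

How high is the barrier, and what energy does the step carry overall? Gas-phase electronic energy is meant, measured from the complex of both partners. The calculation finds a 25.4 kcal/mol barrier. The triazole product comes with an energy change of -67.9 kcal/mol, between the two end minima. Only one starting arrangement and conformer of the partners was followed.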